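What could the forecaster see, and what could it not? The forecaster saw the structures and the bonds that change, and it saw no number from the calculation. The reaction as drawn is `O(c1ccccc1)[C@:5]([O-:2])([NH2+:6][C@@H]1[C@@H](O[C@@H]([C@H]1O)CO)n1cc(/C(S)=N/[H])c2c1ncnc2N)OC(C)(C)C.[c:10]1([nH:3]cccc1)=[O:8]>>C(O)[C@@H]1[C@@H](O)[C@H]([NH:6][C@@:5]([OH:2])(Oc2ccccc2)OC(C)(C)C)[C@H](n2cc(c3c2ncnc3N)/C(=N/[H])S)O1.c1c[n:3][c:10](cc1)[OH:8]`.

What do the structures themselves say? In the substrate, C5 bears O2, which carries a negative charge, and N6, which carries a positive charge and the hydrogen H6. C5 also bears a phenoxy group and a tert-butoxy group. In the pyridone, N3 bears H3 and C10 bears O8. Two bonds form, O2-H3 and H6-O8, and two break, N6-H6 and N3-H3. In the products O2 bears the former H3 and O8 bears the former H6. The rest of the substrate is drawn the same on both sides. In kind, the step is a proton relay by way of 2-pyridone that turns a zwitterionic tetrahedral adduct into the neutral form.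

What barrier would one expect from this? The forecaster reasoned that nothing would screen the two charges of the substrate. Neutralisation should therefore be strongly downhill. The forecaster judged the acidic nitrogen proton and the basic carbonyl oxygen of the pyridone to be well matched to the two charged sites. It expected the large driving force and the slight motion of the heavy atoms to keep the barrier down.

What should the transition state look like at O2? The forecaster argued that the oxyanion should be by far the strongest base present. It expected H3 to be largely on O2 at the transition state, with O2-H3 nearly formed.

And at O8? The forecaster reasoned that the pyridone should then have pyridonate character, which should pull H6 from N6. It expected the H6-O8 distance to be clearly stretched, since this transfer should come early. H6 was thought to be a shared proton leaning toward nitrogen.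

Now the energies.

Both energies and geometries were produced by OrbMol v2, a neural network potential.

The zero is the minimum on the reactant side, with gas-phase electronic energy, unless noted; in that minimum the molecules lie together as one complex.

How far apart do the two sides lie? This step has a -3.2 kcal/mol reaction energy, from the first minimum to the last, with the products together as one complex.

How high is the saddle point? The calculation gives a barrier of 5.2 kcal/mol. The blind guess of 3.0 kcal/mol for the barrier came out 2.2 kcal/mol too low. The path was followed from one initial conformer.

The geometry comes next. GFN2-xTB yielded the bond orders, of Wiberg's kind.

What has become of the two bonds that break? The reactants have N6-H6 of length 1.05 Å at the reactant end of the path and N3-H3 measuring 1.05 Å at the path's start. At the saddle point, N3-H3 in the transition state, 1.29 Å, is longer than N6-H6, 1.19 Å. The same structure has N6-H6 with a bond order of 0.55 at the saddle and N3-H3 with a bond order of 0.42.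

And the two carbon-oxygen bonds in the relay? The computed structure has C5-O2 with a bond order of 1.14 and O8-C10 with a bond order of 1.33.

What of the new bond at O2? The product has an O2-H3 distance of 0.99 Å at the end of the path. The saddle point has O2-H3 with a bond order of 0.44 at the saddle point and O2-H3 measuring 1.20 Å at the saddle point. The guess of 1.08 Å for O2-H3 came out 0.12 Å too short.

The remaining question is the new bond at O8. The product has H6-O8 at 1.00 Å at the path's product end. The saddle point has H6-O8 with a bond order of 0.33 in the transition state and H6-O8 measuring 1.32 Å at the saddle. The guess of 1.35 Å for H6-O8 came out 0.03 Å too long. The potential stands in for ωB97M-V with def2-TZVPD. To match DFT on similar steps, the energy of the saddle point was lowered by three tenths of a kcal/mol.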